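A: On seeing the structures, the forecaster thought of an intramolecular shift of the methoxy group. Here is the step: `C=[C:3](/[N:8]=[CH:2]/N)[O:6]C>>C=[C:3]=[N:8][CH:2](N)[O:6]C`. In the reactant `C=[C:3](/[N:8]=[CH:2]/N)[O:6]C` the methoxy oxygen O6 is bonded to C3. C3 is bonded to N8, and N8 is doubly bonded to C2, which carries the amino group.

B: And in the product `C=[C:3]=[N:8][CH:2](N)[O:6]C` the oxygen is bonded to C2. What has to happen on the way?

A: C2-O6 forms and C3-O6 breaks. C2-N8 drops to a single bond, and C3-N8 rises to a double bond. The reacting atoms C3, N8, C2 and O6 make a ring of four atoms at the transition state.

B: How did the forecaster get from there to a barrier?

A: The forecaster reasoned that the oxygen would have to be partly bonded to both carbons at once, with the backbone bent sharply. It reasoned that the conjugation of the reactant would be given up along the way. On both counts the shift should be costly.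

B: Was anything expected to ease it?

A: The forecaster thought the amino group on C2 would steady positive character at that carbon as the oxygen approached. It thought the lone pairs on oxygen could smooth the shift as well. The barrier was therefore expected to stay under that of a pure hydrocarbon shift of the same kind.

B: And the look of the saddle point?

A: The forecaster assumed that the cumulated product would lie above the reactant in energy. The transition state should then look like the product, so it guessed a late one. The new bond to C2 was expected to be already rather short, and the old bond to C3 was expected to be stretched somewhat beyond it.

B: Then to the calculation. What does the geometry of the saddle point look like?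

A: Start with the bond that is given up, which has a C3-O6 distance of 1.37 Å at the reactant end of the path. The optimised saddle point has a C3-O6 distance of 1.87 Å at the transition state. On this distance, the forecast of 2.00 Å for C3-O6 was 0.13 Å too long, which counts as a hit.

B: And the bond to C2?

A: The same structure has a C2-O6 distance of 1.80 Å. The forecast of 1.90 Å for C2-O6 was 0.10 Å too long, which counts as a hit. For reference, the finished bond has a C2-O6 distance of 1.42 Å at the product end of the path.

B: Is it a proper saddle point, and which motion carries it across?

A: It has a single imaginary frequency of 559i cm-1. Within that mode, of the stretching of the two forming and breaking bonds in the imaginary mode, C3-O6 makes up 65%. As for the course of the path, the path runs in one stage.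

B: Lengths alone say only so much about how far each bond has come. What about bond orders?

A: A word on definitions: the charges are IAO charges and the bond orders are of Wiberg's kind, in the IAO basis, at B3LYP-D3(BJ)/def2-SVP. The four-membered ring shows a C2-O6 bond order of 0.50 at the transition state and a C3-O6 bond order of 0.43. The two bonds to nitrogen show a C2-N8 bond order of 1.12 and a C3-N8 bond order of 1.59.

B: Expressed as progress?

A: For the oxygen's two bonds, C2-O6 stands at 53% of its change in bond order, and C3-O6 stands at 59% of its change in bond order. Averaged, the two forming and breaking bonds have made 56% of their change in bond order on average. Regarding the position of the saddle point, the blind forecast that the transition state would be late does not hold: the transition state is central.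

B: That leaves the height. How are the energies counted?

A: The convention is this: barriers are counted from the minimum at the reactant end of the path; unless something else is named they are given in electronic energy, in the gas phase, at ωB97M-V/def2-TZVP//B3LYP-D3(BJ)/def2-SVP. The step ends with a reaction energy of 21.3 kcal/mol in electronic energy between the minima at the two ends of the path at ωB97M-V/def2-TZVP//B3LYP-D3(BJ)/def2-SVP in the gas phase.

B: Do the functionals give different heights?

A: Two of them come before the reference value. One single-point evaluation yields a barrier of 64.3 kcal/mol in electronic energy above the minimum at the reactant end of the path at M06-2X/def2-TZVP//B3LYP-D3(BJ)/def2-SVP in the gas phase. The geometry's own functional yields a barrier of 61.5 kcal/mol in electronic energy above the minimum at the reactant end of the path at B3LYP-D3(BJ)/def2-SVP in the gas phase.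

B: And the reference value itself?

A: The methoxy shift faces a barrier of 60.4 kcal/mol in electronic energy above the minimum at the reactant end of the path at ωB97M-V/def2-TZVP//B3LYP-D3(BJ)/def2-SVP in the gas phase. The blind forecast of 42.0 kcal/mol for the barrier in electronic energy above the minimum at the reactant end of the path at ωB97M-V/def2-TZVP//B3LYP-D3(BJ)/def2-SVP in the gas phase was 18.4 kcal/mol too low.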